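Let us start with what is drawn on the board, `[H]/N=[C:9](/C)[CH2:8]/[C:7](C)=[N:5]/O`. The methylene carbon C8 sits between two imine-type carbons. On one side is C9, which carries a methyl group and a doubly bonded nitrogen with a hydrogen on it. On the other side is C7, which also carries a methyl group and is doubly bonded to N5, and N5 bears a hydroxyl group.

Now the product, `[H]/N=[C:9](/C)[N:5](O)[C:7](C)=[CH2:8]`. Here C9 is attached to N5, and C8 has become a terminal methylene end. Reading the two drawings against each other, C9-N5 forms and C8-C9 breaks. C8-C7 rises to a double bond, and C7-N5 drops to a single bond. The group on C9 thus moves from carbon to nitrogen across the C8, C7, N5 unit. At the saddle point the reacting atoms C9, C8, C7 and N5 form a ring of four atoms.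

What do we want to know? How high is the barrier for this shift at the level that located the structures? And what does each of the other levels say when it is applied to those same optimised structures?

We need a convention for the energies: the level is B3LYP-D3(BJ)/def2-SVP in the gas phase and the energies are given in electronic energy, unless something else is named; a barrier is counted from the minimum at the reactant end of the path.

For the barrier itself, keeping the structures of the saddle point and of the minima on both sides as B3LYP-D3(BJ)/def2-SVP gave them, the barrier in electronic energy above the minimum at the reactant end of the path in the gas phase is 67.9 kcal/mol at B3LYP-D3(BJ)/def2-SVP, 68.4 kcal/mol at B3LYP/def2-SVP and 72.2 kcal/mol at ωB97M-V/def2-TZVP.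

The reaction energies get their own line. From the geometry's own level we have a reaction energy of 10.3 kcal/mol in electronic energy between the minima at the two ends of the path at B3LYP-D3(BJ)/def2-SVP in the gas phase. Leaving the dispersion term aside, we obtain a reaction energy of 11.0 kcal/mol in electronic energy between the minima at the two ends of the path at B3LYP/def2-SVP//B3LYP-D3(BJ)/def2-SVP in the gas phase. The third level yields a reaction energy of 13.8 kcal/mol in electronic energy between the minima at the two ends of the path at ωB97M-V/def2-TZVP//B3LYP-D3(BJ)/def2-SVP in the gas phase.

Now the shifts in the barrier, in that same order of levels. For the dispersion term, at B3LYP-D3(BJ)/def2-SVP, in electronic energy, the D3(BJ) dispersion term moves the barrier, counted from the minimum at the reactant end of the path, by 0.6 kcal/mol, which counts as about the same. For the remaining level, set against B3LYP-D3(BJ)/def2-SVP, ωB97M-V/def2-TZVP//B3LYP-D3(BJ)/def2-SVP raises the barrier, counted from the minimum at the reactant end of the path, by 4.4 kcal/mol, both in electronic energy in the gas phase.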